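A: A first thought comes from the structures alone: `CC(C)(C)[S@:3](=[O:7])[S:2][CH2:4]c1ccoc1>>CC(C)(C)[S:3][OH:7].c1cc([CH:4]=[S:2])co1`. The forecaster pictured O7 reaching across to take H4 from C4 with S2-S3 breaking in one cyclic event.

B: Which atoms sit where in the drawing?

A: S3 carries the tert-butyl group and O7. S2 links S3 to C4, and C4 bears H4 and the furan ring.

B: And what kind of step is it?

A: As drawn, from left to right, this step is a syn elimination of a thiosulfinate over five centres, giving a thiocarbonyl compound and a sulfenic acid.

B: Which bonds change?

A: H4-O7 forms, and H4-C4 and S2-S3 break. C4-S2 rises to a double bond and S3-O7 drops to a single bond.

B: How did the forecaster get from that drawing to a barrier?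

A: The forecaster reasoned that H4 was activated only by its neighbours S2 and the furan ring. It judged the oxygen on S3 to be a modest base. The forecaster thought the furan ring would ease the building of the new carbon-sulfur double bond. The forecaster argued that S2-S3 would be long and weak and that the hydrogen transfer would dominate the barrier. The forecaster concluded with a single figure for that barrier.

B: And what should the transition state look like?

A: The forecaster pictured H4 roughly midway between C4 and O7. It expected H4-C4 to be stretched past its normal length yet still intact. It expected S2-S3 to be lengthened from a normal single bond. The forecaster reasoned that balanced bond making and breaking would put the saddle point near the middle of the path. It assumed that the products would lie neither strongly above nor strongly below the reactant.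

B: Then take the height of the pass first.

A: What follows is electronic energy at ωB97M-V/def2-TZVP on geometries from B3LYP-D3(BJ)/def2-SVP in the gas phase, with each barrier counted from the minimum at the reactant end of the path, wherever nothing else is named. The barrier in electronic energy above the minimum at the reactant end of the path in the gas phase, always with the saddle point and the minima on both sides as optimised at B3LYP-D3(BJ)/def2-SVP, comes to 13.7 kcal/mol at B3LYP-D3(BJ)/def2-SVP, 21.2 kcal/mol at B3LYP-D3(BJ)/def2-TZVP, 18.7 kcal/mol at M06-2X/6-31G(d), 14.1 kcal/mol at PBE0-D3(BJ)/def2-SVP and 25.1 kcal/mol at ωB97M-V/def2-TZVP. The blind forecast of 27.0 kcal/mol for the barrier in electronic energy above the minimum at the reactant end of the path at ωB97M-V/def2-TZVP//B3LYP-D3(BJ)/def2-SVP in the gas phase came out 1.9 kcal/mol too high, which counts as a hit.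

B: How do the two ends of the path compare?

A: Between them the calculation places a reaction energy of 13.5 kcal/mol in electronic energy between the minima at the two ends of the path at ωB97M-V/def2-TZVP//B3LYP-D3(BJ)/def2-SVP in the gas phase. At this level, the products lie further above the reactant than the forecaster assumed.

B: What about the carbon-hydrogen bond?

A: The optimised structures have an H4-C4 distance of 1.10 Å at the reactant end of the path and an H4-C4 distance of 1.37 Å at the transition state. The forecast of 1.36 Å for H4-C4 came out 0.01 Å too short, which counts as a hit.

B: And the link between the two sulfur atoms?

A: Here the computed geometry has an S2-S3 distance of 2.25 Å at the reactant end of the path and an S2-S3 distance of 2.56 Å at the transition state. The forecast of 2.65 Å for S2-S3 came out 0.09 Å too long, which counts as a hit.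

B: Where does H4 stand toward the oxygen?

A: That contact shows an H4-O7 distance of 1.23 Å and an H4-O7 distance of 0.98 Å at the product end of the path.

B: How far have the bonds come, then?

A: The bond orders are of Wiberg's kind, in the IAO basis and the charges are IAO charges, at B3LYP-D3(BJ)/def2-SVP. The three drawn changes show H4-O7 with a bond order of 0.45 at the transition state, H4-C4 with a bond order of 0.43 and S2-S3 with a bond order of 0.44. On the sulfur that keeps its oxygen we find 0.91 e on S3 at the reactant end of the path and 0.66 e on S3 at the transition state. The oxygen itself has -0.80 e on O7 at the reactant end of the path and -0.65 e on O7 at the transition state.

B: And the shape of the path?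

A: The path runs in one stage. On average the three forming and breaking bonds stand at 51% of their change in bond order at the transition state, with a synchronicity of 0.94 at the transition state. The blind forecast that the transition state would be central holds: the saddle point is central.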